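The molecule `[O:1]=[C:2]=[CH:3][C:9](=[O:6])C1CCCC1` has a cyclopentyl ring on C9. C9 is a carbonyl carbon bearing O6, and beside it sits C3, a CH joined by a double bond to C2, the ketene carbon that ends in O1. The partner `[CH:7]#[CH:5]` is a bare triple bond between C7 and C5, with one hydrogen on each carbon and no other group. The change as drawn is `C1CCC([C:9]([CH:3]=[C:2]=[O:1])=[O:6])C1.[CH:7]#[CH:5]>>C1CCC([c:9]2[cH:3][c:2](=[O:1])[cH:5][cH:7][o:6]2)C1`. As drawn, from left to right, this step is a [4+2] cycloaddition of an alpha-oxoketene with an alkyne to a 4H-pyran-4-one. Two bonds form, O6-C7 and C2-C5. In the same step O6-C9 drops to a single bond, C3-C2 drops to a single bond, C5-C7 drops to a double bond and C9-C3 rises to a double bond. The product carries a six-membered ring with the cyclopentyl group still attached.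

How high is the climb, and how much energy comes back? The forecaster reasoned that the bare triple bond would be a poor partner, stiff and with no polarizing group. The barrier should be higher than for a ketene adding to an alkene bearing a donor. The forecaster argued that the reactive ketene would offset part of this. The forecaster also reasoned that the step should release energy. It thought that a triple bond and a cumulated double bond would be traded for two new sigma bonds, and that the conjugated product ring would add to the gain.

Barriers are counted from the separated molecules; unless something else is named they are given in electronic energy, in the gas phase, at ωB97M-V/def2-TZVP//B3LYP-D3(BJ)/def2-SVP. The climb to the saddle point comes out as a barrier of 23.5 kcal/mol in electronic energy above the separated molecules at ωB97M-V/def2-TZVP//B3LYP-D3(BJ)/def2-SVP in the gas phase. On the height of the climb, the blind forecast of 27.0 kcal/mol for the barrier in electronic energy above the separated molecules at ωB97M-V/def2-TZVP//B3LYP-D3(BJ)/def2-SVP in the gas phase lies 3.5 kcal/mol over the calculated value.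

The two partners also form a complex, and that gives a second place to start the count. The same saddle point also carries a barrier of 26.7 kcal/mol in electronic energy above the complex of the two partners at ωB97M-V/def2-TZVP//B3LYP-D3(BJ)/def2-SVP in the gas phase. The gap between the two zeros has a second reading. Counted from the complex of the two partners the barrier in electronic energy at B3LYP-D3(BJ)/def2-SVP in the gas phase is 4.0 kcal/mol higher than counted from the separated molecules. Keep basis-set superposition in mind: with a double-zeta basis, partners that sit close use each other's basis functions, so the complex and the saddle point both come out a few kcal/mol too low relative to the separated molecules.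

Next comes the method, with the geometries left untouched. On the geometries optimised at B3LYP-D3(BJ)/def2-SVP, the saddle point's and those of the minima on both sides, the barrier in electronic energy above the separated molecules in the gas phase comes to 16.2 kcal/mol at B3LYP-D3(BJ)/def2-SVP, 19.0 kcal/mol at B3LYP/6-31G(d), 15.6 kcal/mol at PBE0-D3(BJ)/def2-SVP, 23.2 kcal/mol at ωB97X-D/6-311+G(d,p) and 23.5 kcal/mol at ωB97M-V/def2-TZVP. Taking each against the method that made the geometries, in electronic energy in the gas phase, the change from B3LYP-D3(BJ)/def2-SVP to B3LYP/6-31G(d)//B3LYP-D3(BJ)/def2-SVP raises the barrier, counted from the separated molecules, by 2.8 kcal/mol, and in electronic energy in the gas phase, the change from B3LYP-D3(BJ)/def2-SVP to PBE0-D3(BJ)/def2-SVP//B3LYP-D3(BJ)/def2-SVP moves the barrier, counted from the separated molecules, by 0.6 kcal/mol, which counts as about the same. A third comparison stands beside these: in electronic energy in the gas phase, the change from B3LYP-D3(BJ)/def2-SVP to ωB97X-D/6-311+G(d,p)//B3LYP-D3(BJ)/def2-SVP raises the barrier, counted from the separated molecules, by 7.0 kcal/mol.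

Solvent comes last, with two continuum models for each of two solvents. Going from the gas phase to a conductor-like polarizable continuum model of toluene at B3LYP-D3(BJ)/def2-SVP, in electronic energy, raises the barrier, counted from the separated molecules, by 1.5 kcal/mol, and going from the gas phase to the SMD (solvation model based on density) continuum model of toluene at B3LYP-D3(BJ)/def2-SVP, in electronic energy, raises the barrier, counted from the separated molecules, by 1.1 kcal/mol. Turning to the second solvent, going from the gas phase to a conductor-like polarizable continuum model of acetonitrile at B3LYP-D3(BJ)/def2-SVP, in electronic energy, raises the barrier, counted from the separated molecules, by 2.8 kcal/mol, and going from the gas phase to the SMD (solvation model based on density) continuum model of acetonitrile at B3LYP-D3(BJ)/def2-SVP, in electronic energy, raises the barrier, counted from the separated molecules, by 2.3 kcal/mol.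

That leaves where the step leads. The step ends with a reaction energy of -57.9 kcal/mol in electronic energy between the separate, relaxed molecules of the two sides at ωB97M-V/def2-TZVP//B3LYP-D3(BJ)/def2-SVP in the gas phase. The blind forecast of -52.0 kcal/mol for the reaction energy in electronic energy between the separate, relaxed molecules of the two sides at ωB97M-V/def2-TZVP//B3LYP-D3(BJ)/def2-SVP in the gas phase lies 5.9 kcal/mol over the calculated value. The path itself closes with a reaction energy of -53.9 kcal/mol in electronic energy between the minima at the two ends of the path at ωB97M-V/def2-TZVP//B3LYP-D3(BJ)/def2-SVP in the gas phase. The calculation also has a reaction energy of -59.0 kcal/mol in electronic energy between the minima at the two ends of the path at B3LYP-D3(BJ)/def2-SVP in the gas phase.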